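The bonds to be made and broken are named by their atom labels in the reaction as drawn: `CC(C)C[CH2:6][c:4]1[n:8][o:2][c:9](=O)[o:7]1>>CC(C)C[CH2:6][N:8]=[C:4]=[O:7].O=[C:9]=[O:2]`. As drawn, from left to right, this step is a loss of carbon dioxide from a dioxazolone to an isocyanate (the Lossen type).

The left side is a single molecule, `CC(C)C[CH2:6][c:4]1[n:8][o:2][c:9](=O)[o:7]1`, a five-membered ring with one side chain. In that ring, C4 and C9 are the two carbons, N8 is the nitrogen, and O2 and O7 are the two oxygens. C9 also carries a carbonyl oxygen outside the ring, and that oxygen has no label. The side chain is bonded to the ring at C4 through C6, a methylene carbon. Along the chain from C6 comes another methylene, then a carbon bearing two methyl groups. Neither C4 nor N8 carries a hydrogen, and no atom on either side is drawn with a formal charge.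

The right side holds two molecules: `CC(C)C[CH2:6][N:8]=[C:4]=[O:7]`, the isocyanate, and `O=[C:9]=[O:2]`, carbon dioxide. One bond is new, C6-N8, and it places the chain on the nitrogen. Three bonds are gone. C6-C4 breaks, which parts the chain from its ring carbon. N8-O2 breaks, and C9-O7 breaks, and these two cuts open the ring. C4-O7 rises to a double bond in the isocyanate. O2-C9 rises to a double bond in carbon dioxide, where the unlabelled carbonyl oxygen is the second oxygen on C9.

For both reaction energies the reactant side's energy is taken off the product side's: a difference between the separate, relaxed molecules of the two sides; throughout this class one molecule becomes two; a single level serves throughout, B3LYP-D3(BJ)/def2-SVP in the gas phase, for geometries and harmonic frequencies too. This step has an electronic reaction energy of -38.7 kcal/mol; with zero-point energy it stands at -41.3 kcal/mol: a correction of -2.6 kcal/mol. Every vibration keeps some energy even at absolute zero, its zero-point energy; one molecule ends as two, so some vibrations have turned into free motion, and the product side holds less zero-point energy. Across all classes, over 8,144 computed steps in which one molecule becomes two (none larger than 24 non-hydrogen atoms), -3.8 kcal/mol is the median correction, and from -5.0 kcal/mol to -2.4 kcal/mol lie four in five; for any such step of a class not counted here: take 3.8 kcal/mol off its electronic reaction energy; margin 1.4 kcal/mol. Narrowed to this class (256 counted steps) the median correction is -2.6 kcal/mol and four in five fall between -2.8 kcal/mol and -2.5 kcal/mol; this step lies inside that range. On a further step of the class the estimate of the reaction energy with zero-point energy is its electronic reaction energy less 2.6 kcal/mol, give or take 0.2 kcal/mol, as far as that range reaches from the median; it is the correction's spread that the margin measures: how accurate the reaction energy is at this level is another matter. This step by the coarser rule: -42.5 kcal/mol, against -41.3 kcal/mol from the calculation, a gap of 1.2 kcal/mol, inside that rule's margin of 1.4 kcal/mol. With the class's median, -38.7 kcal/mol less 2.6 kcal/mol, the estimate for this step, -41.3 kcal/mol, meets the computed value to the tenth; on this step the class's rule is the closer of the two.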